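`CC[C:8]#[N+:7][CH2-:9].CCO[C:2]#[CH:1]>>CCO[C:2]1=[CH:1][CH2:9][N:7]=[C:8]1CC`

`CC[C:8]#[N+:7][CH2-:9].CC[C:2]#[CH:1]>>CC[C:8]1=[N:7][CH2:9][CH:1]=[C:2]1CC`

The pair shown is made of two reactions of a single class: each time, from left to right as drawn, a 1,3-dipolar cycloaddition of a nitrile ylide to an alkyne.

One change separates the two: on C2, the ethoxy member carries an ethoxy group where the ethyl member carries an ethyl group. The atom labels mean the same thing in both members, so the notes on the ring and its bonds cover both at once. Left-hand side, each member: two separate molecules, the same nitrile ylide and a terminal alkyne. In the ylide, C8 is triple-bonded to N7, which has a formal plus charge, and the methylene end C9 has a formal minus charge. In the alkyne, C2 is triple-bonded to C1, and C1 carries the hydrogen. Right-hand side, each member: one neutral molecule with a five-membered ring. The ring runs C2, C1, C9, N7, C8 and back to C2. New bonds: C8-C2 and C9-C1. Nothing is gone outright as drawn. C2-C1 is a triple bond on the left and a double bond on the right, and the carbon-nitrogen triple bond of the ylide has become a double bond. Both formal charges are gone. The changed group sits directly on C2 on both sides, on an atom whose bonds change. Its oxygen is the atom bonded to C2 in the ethoxy member, its methylene carbon in the ethyl member.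

The structures of reactants and products were optimised once, at B3LYP-D3(BJ)/def2-SVP, and both levels use them; a reaction energy is, for both members, the difference between the separate, relaxed molecules of the two sides, left-hand side subtracted from right-hand side; the four reaction energies are electronic energies, computed for the gas phase; two reaction energies within 1.0 kcal/mol of each other are too close to call; otherwise the more negative one is named as the lower.

The ethoxy member has a reaction energy of -102.7 kcal/mol at B3LYP-D3(BJ)/def2-SVP, the ethyl member one of -93.3 kcal/mol; the two differ by 9.4 kcal/mol, with the ethoxy member the lower.

Taken at B3LYP-D3(BJ)/def2-TZVP, the reaction energy is -97.2 kcal/mol in the ethoxy member's case and -87.3 kcal/mol in the ethyl member's; the ethoxy member's reaction energy is the lower of the two, by 9.9 kcal/mol.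

The difference, the ethyl member's reaction energy less the ethoxy member's, is itself a reaction energy: that of a formal exchange, the ethyl member's reaction run forwards and the ethoxy member's run backwards.

From B3LYP-D3(BJ)/def2-SVP to B3LYP-D3(BJ)/def2-TZVP, +5.5 kcal/mol is the shift of the ethoxy member's reaction energy and +6.0 kcal/mol that of the ethyl member's; the difference was +9.4 kcal/mol and becomes +9.9 kcal/mol: a change of 0.5 kcal/mol.

The count for this class covers 330 pairs built from 305 reactions: the median shift of a reaction energy is 5.7 kcal/mol in size, the median change of a difference 0.3 kcal/mol; eight in ten differences change by 0.6 kcal/mol or less; a lower member is named at B3LYP-D3(BJ)/def2-SVP in 193 pairs; at B3LYP-D3(BJ)/def2-TZVP that member stays lower in 174, gives way in none, and the call is too close in 19; the pairs counted for the class include this pair.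

For one more pair from the class, the difference at B3LYP-D3(BJ)/def2-SVP is kept as the estimate at B3LYP-D3(BJ)/def2-TZVP, with 0.6 kcal/mol either way covering eight cases out of ten; in 174 of the 193 ranked pairs the lower member stays the same; a difference changes by 0.3 kcal/mol in the median, a reaction energy on its own shifts by 5.7 kcal/mol: at least twice as much; agreement between the two settings is counted; the accuracy of either level is a separate matter.

This pair's own difference changes by 0.5 kcal/mol between the two settings, within the rule's 0.6 kcal/mol; and the ethoxy member keeps the lower reaction energy from B3LYP-D3(BJ)/def2-SVP to B3LYP-D3(BJ)/def2-TZVP.

How often such an estimate holds was counted on some computed cases of the class; for further cases it may hold less often.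

With the geometries unchanged, a better level, ωB97M-V/def2-TZVP, gives reaction energies of -106.6 kcal/mol for the ethoxy member and -96.4 kcal/mol for the ethyl member.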